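How high a barrier stands between the charged oxygen of the substrate and the methyl carbon of the chloromethane? The reaction as drawn is `[c:1]1(n(nc(c1)-c1ccccc1)-c1ccncc1)[O-:9].[CH3:2][Cl:3]>>n1n([c:1](cc1-c1ccccc1)[O:9][CH3:2])-c1ccncc1.[Cl-:3]`. What happens here is a halide displacement at carbon by an aryloxide.

Take the left side of the drawing. The substrate is built on a five-membered ring with two adjacent nitrogens. One of those nitrogens carries a pyridine ring, and a phenyl ring sits on one of the ring carbons. C1 bears O9, which carries the negative charge, and C1 is also bonded to the nitrogen with the pyridine ring. In the chloromethane, C2 carries three hydrogens and Cl3. One bond forms and one breaks: O9-C2 forms and C2-Cl3 breaks. On the right side, O9 sits between C1 and C2, and chloride stands alone as an anion.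

That leaves several open questions. How long are the two changing bonds at the saddle point? How much of each bond is present there? Which partner gives up electrons? What happens to the bond that joins O9 to the ring?

Begin with the distances on either side. The chloromethane has C2-Cl3 measuring 1.81 Å at the reactant end of the path, and the methylated product has O9-C2 of length 1.44 Å at the product end. Between these two pictures the calculation places lengths of 1.94 Å for O9-C2 and 2.30 Å for C2-Cl3 at the saddle.

Lengths alone give only part of the answer, so the bonds need a second measure. Here GFN2-xTB supplied both the charges and the Wiberg bond orders. The two reacting bonds carry a bond order of 0.43 for O9-C2 in the transition structure and a bond order of 0.45 for C2-Cl3. The neighbouring bond to the ring shows a bond order of 1.30 for O9-C1.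

Which way has charge moved between the partners? The substrate has given up charge at the transition state, and the chloromethane has taken up charge at the saddle point.

Now for the energies. The neural network potential OrbMol v2 gave both geometries and energies. For all that comes next, values are gas-phase free energy (1 atm, 298 K, low modes after Grimme), measured from the separate molecules, if nothing else is said. The calculation gives this step a 22.2 kcal/mol barrier. And where does the step finish? For the two sides of the drawn equation there is a reaction energy that comes to 15.8 kcal/mol between the separated, relaxed molecules of the two sides. A single initial conformer stands behind the barrier. The potential imitates ωB97M-V with def2-TZVPD. In a polar solvent, which stabilises the halide ion, such an alkylation as a rule runs downhill; the uphill reaction energy holds for the gas phase.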